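Groups at the reacting atoms in `C[CH:3]=[C:4]=O.C1C[CH:2]=[CH:9]1>>C[C@H:3]1[C:4](=O)[C@H:9]2CC[C@@H:2]12`: a methyl group and one hydrogen on C3, a doubly bonded oxygen on C4, and on each of C2 and C9 one hydrogen and one ring methylene.

The step drawn here, read from left to right, is a [2+2] cycloaddition of a ketene with an alkene to a cyclobutanone.

Take the ketene on the left. C3, C4 and the oxygen form a chain with two consecutive double bonds: C3-C4 and the carbon-oxygen bond. C4 has no hydrogen, and C3 is its one carbon neighbour. The alkene on the right is a cyclobutene with four ring carbons. C2 and C9 are doubly bonded to each other, the two methylene carbons are bonded to each other, and each methylene closes onto one alkene carbon. The ring carries no substituent.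

Four bonds change. C3-C2 forms, joining the methyl-bearing end of the ketene to one alkene carbon. C4-C9 forms, joining the central ketene carbon to the other alkene carbon. C3-C4 drops to a single bond, and C9-C2 drops to a single bond. The carbon-oxygen double bond stands in the product as drawn in the ketene, and the two methylene carbons keep their bonds. No atom leaves: the two molecules become one.

New in the product is a second four-membered ring made of C3, C4, C9 and C2, sharing C9-C2 with the ring of the cyclobutene. C4 is now a ketone carbon between C3 and C9. C3 keeps its methyl group and its hydrogen, and C3, C9 and C2 are drawn as stereocentres.

B3LYP-D3(BJ)/def2-SVP, gas phase, for energies, geometries and harmonic frequencies alike; in this class two molecules meet at the saddle point, and both barriers count from the separated molecules.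

The energy that vibrations keep at absolute zero, the zero-point energy, differs between starting point and saddle point: that difference is added.

The barrier goes from 29.1 kcal/mol in electronic energy to 30.5 kcal/mol with zero-point energy: by +1.4 kcal/mol.

86 reactions counted for the class: a median correction of +1.4 kcal/mol, four in five between +0.9 kcal/mol and +1.9 kcal/mol.

For a further reaction of the class: its electronic barrier plus 1.4 kcal/mol, margin 0.5 kcal/mol: enough in at least four of five counted reactions.

29.1 kcal/mol plus 1.4 kcal/mol makes 30.5 kcal/mol; computed: 30.5 kcal/mol; the gap, 0.0 kcal/mol, lies inside the margin.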